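The forecaster's opening thought, on seeing `O=C1CC[CH:7]=[C:1]1Br.Clc1ccc([C:10](=[O:8])[O:2][OH:5])cc1>>O=C1CC[C@@H:7]2[C@@:1]1(Br)[O:5]2.Clc1ccc([C:10]([OH:8])=[O:2])cc1`, went to the ring double bond between C1 and C7. As drawn, from left to right, this step is an epoxidation of an alkene by a peracid (the Prilezhaev reaction). Partner A is `O=C1CC[CH:7]=[C:1]1Br`, which bears C1 and C7, and partner B is `[O:8]=[C:10]([O:2][OH:5])c1ccc(Cl)cc1`, which bears O2, H5, O5, O8 and C10. The products are `O=C1CC[C@H]2O[C@@]12Br` and `O=C(O)c1ccc(Cl)cc1`.

Read off the drawing, partner A is a five-membered ring ketone in which C1 carries the bromine and stands next to the carbonyl carbon, while C7 carries a hydrogen. In partner B, O5 is bonded to O2 and to H5, and O2 is bonded to C10, which also bears O8 as its carbonyl oxygen. The chlorine stands para to C10 on the benzene ring. Across the arrow, O5 forms new bonds to C1 and C7 and closes a three-membered ring with them. O5-O2 and O5-H5 break, and H5-O8 forms. C7-C1 drops to a single bond, O2-C10 rises to a double bond, and C10-O8 drops to a single bond.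

The forecaster reasoned that the double bond would attack the weak oxygen-oxygen bond with its pi electrons. It expected the step to depend on how electron-rich that double bond was. The forecaster argued that the conjugated ring ketone and the bromine on C1 would both drain the double bond. The forecaster thought the chlorine on partner B would give only slight help. It concluded that the deactivated alkene would be the main factor, and it expected the barrier to be raised by that deactivation. It expected O5-O2 to have progressed furthest of all the changing bonds at the transition state. H5 should still sit essentially on O5 there, and the new contact with O8 should be only starting. The forecaster judged that the carbon-oxygen bonds and the oxygen-oxygen bond would each stand midway in their change, and it concluded that the transition state would be central.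

Turning to the calculation, the level is ωB97M-V/def2-TZVP//B3LYP-D3(BJ)/def2-SVP in the gas phase, the energies are given in free energy (low modes after Grimme, 1 atm) and a barrier is counted from the complex of the two partners, unless something else is named. The frontier orbitals give the electronic setting, with the HOMO of partner A at -7.0 eV at B3LYP-D3(BJ)/def2-SVP and the LUMO of partner B at -2.1 eV at B3LYP-D3(BJ)/def2-SVP. The gap from the HOMO of partner B to the LUMO of partner A at B3LYP-D3(BJ)/def2-SVP, 5.6 eV, is larger than the gap from the HOMO of partner A to the LUMO of partner B at B3LYP-D3(BJ)/def2-SVP, 5.0 eV.

How high is the climb? Over the whole step the calculation registers a -46.7 kcal/mol reaction energy in free energy (low modes after Grimme, 1 atm) between the minima at the two ends of the path at ωB97M-V/def2-TZVP//B3LYP-D3(BJ)/def2-SVP in the gas phase. The climb to the saddle point comes out as a barrier of 33.2 kcal/mol in free energy (low modes after Grimme, 1 atm) above the complex of the two partners at ωB97M-V/def2-TZVP//B3LYP-D3(BJ)/def2-SVP in the gas phase. The blind forecast of 27.0 kcal/mol for the barrier in free energy (low modes after Grimme, 1 atm) above the complex of the two partners at ωB97M-V/def2-TZVP//B3LYP-D3(BJ)/def2-SVP in the gas phase turned out 6.2 kcal/mol too low.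

What moves at that saddle point? The structure carries a single imaginary frequency of 524i cm-1. The motion divides among the changing bonds, and C7-O5 makes up 48% of the stretching of the several forming and breaking bonds in the imaginary mode, while O5-O2 makes up 31% of the stretching of the several forming and breaking bonds in the imaginary mode. At the other carbon, C1-O5 makes up 20% of the stretching of the several forming and breaking bonds in the imaginary mode. For the bonds to hydrogen, H5-O8 makes up 1% of the stretching of the several forming and breaking bonds in the imaginary mode, and O5-H5 makes up 0% of the stretching of the several forming and breaking bonds in the imaginary mode.

What do the distances look like? Partner B brings O5-O2 measuring 1.42 Å at the reactant end of the path, and the optimised saddle point has O5-O2 measuring 1.82 Å at the transition state. The forecast of 1.88 Å for O5-O2 turned out 0.06 Å too long, which counts as a hit. For the hydrogen on O5, the same comparison has O5-H5 measuring 0.99 Å at the reactant end of the path and O5-H5 measuring 1.01 Å at the transition state. The forecast of 1.03 Å for O5-H5 turned out 0.02 Å too long, which counts as a hit. The three bonds that form appear there with C7-O5 measuring 1.86 Å, C1-O5 measuring 2.29 Å and H5-O8 measuring 1.62 Å. For comparison, the finished molecules have C7-O5 measuring 1.44 Å at the product end of the path, C1-O5 measuring 1.42 Å and H5-O8 measuring 0.99 Å.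

How far has the electron density moved, and how far has each bond come? The charges are IAO charges and the bond orders are of Wiberg's kind, in the IAO basis, at B3LYP-D3(BJ)/def2-SVP. Between the partners, partner A has given up 0.27 e of charge at the transition state, and partner B has taken up 0.27 e of charge at the transition state. The calculation places a charge of -0.10 e on C7 at the reactant end of the path and a charge of 0.01 e on C7 at the transition state. On the side of partner B there is a charge of -0.16 e on O2 at the reactant end of the path and a charge of -0.32 e on O2 at the transition state. Among the bonds to O5, the bond order of C7-O5 at the transition state, 0.41, is larger than that of C1-O5, 0.20. The bond order of O5-O2 at the transition state, 0.52, is smaller than that of O5-H5, 0.71. In terms of progress, C7-O5 has made 46% of its change in bond order at the transition state, and O5-O2 has made 47% of its change in bond order. C1-O5 has made 21% of its change in bond order, and H5-O8 has made 13% of its change in bond order. C1-O5 thus falls short of the midway point that the forecaster expected for it. O5-H5 has made 10% of its change in bond order. The several forming and breaking bonds have made 27% of their change in bond order on average. The path has a synchronicity of 0.65 at the transition state. Along the path O5-O2 and C7-O5 change together, and along the path H5-O8 and O5-H5 change together. Along the path C7-O5 changes before H5-O8. The path runs in one stage. As to where the saddle point stands on that path, the blind forecast that the transition state would be central does not hold: this is an early transition state.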